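`Fc1c(F)c(F)c([C:5]2=[CH:8][CH:9]=[CH:4][CH2:6][S:1]2)c(F)c1F`

A: Start with the drawing. C5 carries the pentafluorophenyl group and is bonded to S1 and C8. S1 links C5 to C6, and C6 is a methylene next to C4.

B: And the ring?

A: It has six members. Drawn double in it are C5-C8 and C9-C4.

B: Then write out the step.

A: The step runs `Fc1c(F)c(F)c([C:5]2=[CH:8][CH:9]=[CH:4][CH2:6][S:1]2)c(F)c1F>>Fc1c(F)c(F)c([C:5](/[CH:8]=[CH:9]\[CH:4]=[CH2:6])=[S:1])c(F)c1F`. The step drawn here, read from left to right, is a six-electron ring opening of a 2H-thiopyran, in which the bond from sulfur to the saturated ring carbon breaks, to an open-chain thiocarbonyl compound with a cis middle double bond.

B: Which bonds must change in the drawing?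

A: S1-C6 breaks. S1-C5 rises to a double bond, C6-C4 rises to a double bond, and C9-C8 rises to a double bond. C4-C9 drops to a single bond, and C8-C5 drops to a single bond.

B: What would one expect from the structures alone?

A: The forecaster reasoned that six electrons would move in one cycle through a single transition state with no intermediate. It reasoned that the path should run in one stage. The forecaster expected a weak carbon-sulfur pi bond in the open form, so that form should lie above the ring. The forecaster concluded that the transition state should be late on such a climb. The forecaster expected only modest help from the pentafluorophenyl group, and it judged that the barrier should reflect the uphill bias.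

B: Before we follow the path, what setting do the energies have?

A: The setting, unless another is named: electronic energy, B3LYP-D3(BJ)/def2-SVP, the gas phase, with a barrier measured from the minimum at the reactant end of the path. Bond orders are Wiberg bond orders in the IAO basis.

B: Where does S1-C6 stand near the start of the stretch?

A: 2% into the stretch of the path in which the bonds change, the electronic energy at B3LYP-D3(BJ)/def2-SVP in the gas phase stands at 7.5 kcal/mol above the minimum at the reactant end of the path; S1-C6 is 1.95 Å long (bond order 0.94).

B: Where does the transition state lie?

A: The transition state lies at 71% of the stretch of the path in which the bonds change. The blind forecast that the transition state would be late holds: judged by how far the bond change has come at the transition state, 74% (under 40% early, over 60% late), the transition state is late; the per cent of the stretch says where it lies on the way, which is another measure.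

B: How high is the climb?

A: The calculation gives a 33.7 kcal/mol barrier in electronic energy above the minimum at the reactant end of the path at ωB97M-V/def2-TZVP//B3LYP-D3(BJ)/def2-SVP in the gas phase, and next to it a 26.5 kcal/mol barrier in electronic energy above the minimum at the reactant end of the path at B3LYP-D3(BJ)/def2-SVP in the gas phase. The blind forecast of 30.0 kcal/mol for the barrier in electronic energy above the minimum at the reactant end of the path at B3LYP-D3(BJ)/def2-SVP in the gas phase proved 3.5 kcal/mol too high.

B: At which point of the stretch is S1-C6 half changed?

A: S1-C6 is half changed at 53% of the stretch of the path in which the bonds change. As for the shape of the path, the blind forecast that the path would run in one stage holds: along the path the bonds change in one stage.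

B: And S1-C6 near the close of the stretch?

A: 98% into the stretch of the path in which the bonds change, the electronic energy at B3LYP-D3(BJ)/def2-SVP in the gas phase stands at 25.1 kcal/mol above the minimum at the reactant end of the path; S1-C6 is 2.85 Å long (bond order 0.14). From the point at 98% of that stretch the energy has 3.2 kcal/mol yet to fall to the minimum at the product end of the path. Next comes a reaction energy of 21.9 kcal/mol in electronic energy between the minima at the two ends of the path at B3LYP-D3(BJ)/def2-SVP in the gas phase.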